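`CC(=O)/[CH:2]=[N+:8](/C)[O-:1].CO/[CH:5]=[CH:7]/C`

Notes for later, nitrone step.

The ring to keep in view has five atoms: C2, N8 and O1 on one molecule, C5 and C7 on the other. The whole reaction as drawn: `CC(=O)/[CH:2]=[N+:8](/C)[O-:1].CO/[CH:5]=[CH:7]/C>>CO[C@H:5]1[C@@H:2](C(C)=O)[N:8](C)[O:1][C@@H:7]1C`. The step drawn here, read from left to right, is a 1,3-dipolar cycloaddition of a nitrone to an alkene.

Left molecule, `CC(=O)/[CH:2]=[N+:8](/C)[O-:1]`: N8 has the formal positive charge, O1 the formal negative charge, and C2-N8 is drawn as a double bond. C2 carries one hydrogen and the acetyl group; N8 also carries a methyl group. The other molecule, `CO/[CH:5]=[CH:7]/C`, has the double bond C5-C7, with a methoxy group on C5 and a methyl group on C7.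

Reading across to `CO[C@H:5]1[C@@H:2](C(C)=O)[N:8](C)[O:1][C@@H:7]1C`: C2 is now joined to C5 and O1 to C7, so the ring closes. Two bonds form, C2-C5 and O1-C7. C2-N8 drops to a single bond, C5-C7 drops to a single bond, and the formal charges on N8 and O1 are gone. Each of C2, C5 and C7 keeps its side group: acetyl on C2, methoxy on C5, methyl on C7. The drawing gives all three carbons a defined configuration. N8 stays bonded to O1 in the ring and keeps its methyl group.

The route taken here goes through the endo, s-trans transition state, where s-trans refers to the carbonyl group on C2, whose oxygen lies on the side of its bond to C2 away from the double bond C2-N8. Endo and exo go by the alkene's methyl group here, and not by its ether group.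

Ground rules for everything below: the level is B3LYP-D3(BJ)/def2-SVP in the gas phase, the energies are given in electronic energy and a barrier is counted from the complex of the two partners, unless something else is named. Also, charges are IAO charges and bond orders are Wiberg bond orders in the IAO basis.

Where does the transition state lie? 48% of the stretch of the path in which the bonds change lies before the transition state. How far have the bond changes come at that saddle point? Judged by how far the bond changes have come at the transition state, 41% on average (under 40% early, over 60% late), the transition state is central; the per cent of the stretch says where it lies on the way, which is another measure. The path has a single stage.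

Next, the atoms of C2-C5 and O1-C7: 48% into the stretch of the path in which the bonds change, the electronic energy at B3LYP-D3(BJ)/def2-SVP in the gas phase stands at 20.4 kcal/mol above the complex of the two partners; C2-C5 is 2.26 Å long (bond order 0.36), O1-C7 is 2.00 Å long (0.41).

How high is the climb? The calculation finds a barrier of 20.4 kcal/mol at B3LYP-D3(BJ)/def2-SVP in the gas phase, in electronic energy, above the complex of the two partners, and beside it stands a barrier of 23.9 kcal/mol at ωB97M-V/def2-TZVP//B3LYP-D3(BJ)/def2-SVP in the gas phase, in electronic energy, above the complex of the two partners.

Now on to C2 and C5 once more, and to O1 and C7: 96% into the stretch of the path in which the bonds change, the electronic energy at B3LYP-D3(BJ)/def2-SVP in the gas phase stands at 7.3 kcal/mol below the complex of the two partners; C2-C5 is 1.74 Å long (bond order 0.84), O1-C7 is 1.52 Å long (0.88). From the point at 96% of that stretch the energy has 9.3 kcal/mol yet to fall to the minimum at the product end of the path. The calculation gives a reaction energy of -16.6 kcal/mol at B3LYP-D3(BJ)/def2-SVP in the gas phase, in electronic energy, between the minima at the two ends of the path.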